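`C[CH:6]=[C:3]=O.CC(C)(C)OC[CH:2]=[O:5]>>CC(C)(C)OC[C@@H:2]1[C@H:6](C)[C:3](=O)[O:5]1`

`O=[C:3]=[CH:6]F.CC(C)(C)OC[CH:2]=[O:5]>>CC(C)(C)OC[C@H:2]1[C@@H:6](F)[C:3](=O)[O:5]1`

One class holds both reactions shown: taken from left to right as drawn, either one is a [2+2] cycloaddition of a ketene with a carbonyl compound to a beta-lactone.

Both reactions have the same aldehyde on the left-hand side: its carbonyl carbon C2, double-bonded to O5, carries a methylene group that is linked through an ether oxygen to a tert-butyl group. Beside the aldehyde stands a ketene, whose central carbon C3 is double-bonded to C6. The right-hand side of each reaction is a single molecule built around a four-membered ring of three carbons and one oxygen. That ring runs from C2 to C6, on to C3, on to O5 and back to C2, with the ether side chain on C2. Two bonds are new on the right-hand side, C6-C2 and C3-O5. C6-C3 drops to a single bond, and C2-O5 drops to a single bond. The one group that is changed stands on C6: the methyl member has a methyl group there, and the fluoro member has a fluorine atom. On the left-hand side, this group sits on the end carbon of the ketene, an atom whose bonds change. On the right-hand side, it sits on the same atom, now the ring carbon between C2 and C3.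

The structures of reactants and products were optimised once, in the gas phase, and both media use them; both reaction energies are defined alike: the difference between the separate, relaxed molecules of the two sides, with the left-hand side subtracted; lower means further towards the negative; at 1.0 kcal/mol or less apart, two reaction energies are too close to call; only the medium changes; the reaction energies stay electronic and at B3LYP-D3(BJ)/def2-SVP. In the gas phase the methyl member shows a reaction energy of -35.8 kcal/mol, the fluoro member one of -46.6 kcal/mol, so that the fluoro member lies 10.8 kcal/mol lower. Taken in a conductor-like polarizable continuum model of toluene, the reaction energy is -35.8 kcal/mol in the methyl member's case and -46.3 kcal/mol in the fluoro member's; the two differ by 10.5 kcal/mol, with the fluoro member the lower. Run the fluoro member's reaction forwards and the methyl member's backwards, on paper: the energy of that exchange is the fluoro member's reaction energy less the methyl member's. From the gas phase to the conductor-like model of toluene, 0.0 kcal/mol is the shift of the methyl member's reaction energy and +0.3 kcal/mol that of the fluoro member's; the difference was -10.8 kcal/mol and becomes -10.5 kcal/mol: a change of 0.3 kcal/mol. The count for this class covers 461 pairs built from 357 reactions: signs aside, the median is 0.2 kcal/mol for a reaction energy's shift and 0.2 kcal/mol for a difference's change, and 0.4 kcal/mol bounds the change in eight pairs out of ten; 393 pairs can be ranked in the gas phase, and in the conductor-like model of toluene the ranking is unchanged in 387, reversed in none and lost, as too close, in 6; this pair was itself counted. If the pair is a new one of this class, take the difference as it stands in the gas phase and use that value in the conductor-like model of toluene: eight pairs out of ten stay within 0.4 kcal/mol; of the 393 ranked pairs the ranking survives in 387; here the difference is no steadier than a single reaction energy, whose median shift is 0.2 kcal/mol against 0.2 kcal/mol; whether the continuum model is right in itself, these counts do not say. In this pair the difference changes by 0.3 kcal/mol, within the rule's 0.4 kcal/mol; in the gas phase as in the conductor-like model of toluene, the lower reaction energy belongs to the fluoro member.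

How often such an estimate holds was counted on some computed cases of the class; for further cases it may hold less often.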